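Let us start with what stands on the board. The first molecule, `[H]/[N:9]=[C:1]1/C(=O)C(=O)/[C:3]1=[N:6]\[H]`, is a ring of four carbons. Two neighbouring ring carbons each carry a carbonyl oxygen, and the other two, C1 and C3, each carry an imine nitrogen with one hydrogen on it: N9 on C1, N6 on C3. C1 and C3 are bonded to each other, so the chain N9, C1, C3, N6 runs along one edge of the ring. The second molecule is `[H][H]`, nothing but Ha and Hb.

Now the product, `O=c1c(=O)[c:3]([NH2:6])[c:1]1[NH2:9]`. Each nitrogen has become an amino group. We read off the changes one by one. N9-Hb forms. N6-Ha forms. Ha-Hb breaks. All of this is drawn as one step. At the saddle point the reacting atoms N9, C1, C3, N6, Ha and Hb form a ring of six atoms.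

The saddle point and the minima on both sides of it are optimised at B3LYP-D3(BJ)/def2-SVP in the gas phase, and every other level is a single point on those geometries. What do we want to know? How high is the barrier at the level of the geometries? What does each of the other levels give for the same saddle point? And how much does the number move from one level to the next?

We fix our convention for the energies: unless something else is named, an energy here is an electronic energy at B3LYP-D3(BJ)/def2-SVP in the gas phase, and a barrier is counted from the separated molecules.

With that settled we can write the barriers in one line, for on the geometries optimised at B3LYP-D3(BJ)/def2-SVP, the saddle point's and those of the minima on both sides, the barrier in electronic energy above the separated molecules in the gas phase comes to 24.7 kcal/mol at B3LYP/def2-SVP, 31.2 kcal/mol at M06-2X/def2-TZVP, 32.1 kcal/mol at ωB97M-V/def2-TZVP and 22.1 kcal/mol at B3LYP-D3(BJ)/def2-SVP.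

Next we set each of the other levels against the level of the geometries, in the same order of levels. We begin with the same functional and basis set minus the dispersion term: going from B3LYP-D3(BJ)/def2-SVP to B3LYP/def2-SVP//B3LYP-D3(BJ)/def2-SVP, in electronic energy in the gas phase, raises the barrier, counted from the separated molecules, by 2.7 kcal/mol. Then we change functional and basis set: going from B3LYP-D3(BJ)/def2-SVP to M06-2X/def2-TZVP//B3LYP-D3(BJ)/def2-SVP, in electronic energy in the gas phase, raises the barrier, counted from the separated molecules, by 9.1 kcal/mol. For the third level on our line, going from B3LYP-D3(BJ)/def2-SVP to ωB97M-V/def2-TZVP//B3LYP-D3(BJ)/def2-SVP, in electronic energy in the gas phase, raises the barrier, counted from the separated molecules, by 10.0 kcal/mol.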